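`COc1ccc([CH:6]=[N+:8]=[N-:1])cc1.Br[C:2]#[CH:4]`

The bonds that change in this case lie in a ring of five atoms, C6, N8, N1, C4 and C2, drawn from two molecules. Three of them come from the diazo compound `COc1ccc([CH:6]=[N+:8]=[N-:1])cc1`, in which C6 carries the methoxyphenyl group and one hydrogen, N8 is the central nitrogen with the formal positive charge, and N1 is the terminal nitrogen with the formal negative charge. The other two come from the bromoalkyne `Br[C:2]#[CH:4]`, where C2 bears the bromine and C4 the hydrogen. In the product `COc1ccc([C@@H:6]2[N:8]=[N:1][CH:4]=[C:2]2Br)cc1` the five atoms make up a ring, with the aryl group on C6 and the bromine on the neighbouring C2.

Read off the drawn structures, the changes are these. C6-C2 forms and N1-C4 forms, and these two new bonds close the ring. C6-N8 drops to a single bond. C2-C4 goes from a triple bond as drawn to a double bond as drawn. The whole transformation is written as `COc1ccc([CH:6]=[N+:8]=[N-:1])cc1.Br[C:2]#[CH:4]>>COc1ccc([C@@H:6]2[N:8]=[N:1][CH:4]=[C:2]2Br)cc1`.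

Three questions remain open after this reading. Where on the path does the transition state lie? How high is it? And does the change of the bonds pass through one stage or several?

Two conventions are needed for what comes next. Throughout, by bond order is meant the Wiberg bond order in the IAO basis. For the energies, the level is B3LYP-D3(BJ)/def2-SVP in the gas phase and the energies are given in electronic energy, unless something else is named; a barrier is counted from the complex of the two partners.

The path is taken from the reactant end, and the thing to look at is the pair of contacts that close the ring, carbon to carbon on one side and nitrogen to carbon on the other. For the location of the saddle point, the computed path has a definite entry: the transition state comes at 29% of the stretch of the path in which the bonds change. The two contacts and the energy at that place are as follows: at 29% of the stretch of the path in which the bonds change the electronic energy at B3LYP-D3(BJ)/def2-SVP in the gas phase is 15.9 kcal/mol above the complex of the two partners, with C6-C2 at 2.28 Å (bond order 0.27), N1-C4 at 2.35 Å (0.24). On the position, judged by how far the bond changes have come, the transition state is early. The height of this point is the barrier of the step, which the calculation gives as a 15.9 kcal/mol barrier in electronic energy above the complex of the two partners at B3LYP-D3(BJ)/def2-SVP in the gas phase. A single-point energy on the same geometries yields an 18.2 kcal/mol barrier in electronic energy above the complex of the two partners at ωB97M-V/def2-TZVP//B3LYP-D3(BJ)/def2-SVP in the gas phase.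

As to the number of stages, along the path the bonds change in one stage. For each ring-closing contact the path also carries a marker of its own. On the carbon side, C6-C2 is half changed at 44% of the stretch of the path in which the bonds change. On the nitrogen side, N1-C4 is half changed at 55% of that stretch.

What is left is the product side of the saddle point, where the same two distances and the energy are again the quantities to read: at 73% of the stretch of the path in which the bonds change the electronic energy at B3LYP-D3(BJ)/def2-SVP in the gas phase is 17.1 kcal/mol below the complex of the two partners, with C6-C2 at 1.69 Å (bond order 0.87), N1-C4 at 1.91 Å (0.73).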